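`Cl[C:9]([CH:2]=[CH2:5])=[CH2:6].O=C1C=C(F)C(=O)[CH:4]=[CH:1]1`

I start with the ring in which the bonds change. At the saddle point the reacting atoms are C1, C5, C2, C9, C6 and C4, a ring of six atoms. I check that against the two molecules. The diene is `Cl[C:9]([CH:2]=[CH2:5])=[CH2:6]`. It runs C5, C2, C9, C6, and the chlorine stands on C9. The other molecule is `O=C1C=C(F)C(=O)[CH:4]=[CH:1]1`. It has two ring double bonds. One bears the fluorine. The other one, C1-C4, has only hydrogens on it, and that is the one that reacts.

Now I close the ring. C5-C1 forms. C6-C4 forms. Those are the two new bonds. Inside the diene, C5-C2 drops to a single bond and C9-C6 drops to a single bond. C2-C9 rises to a double bond. C1-C4 drops to a single bond. I write down the product: `O=C1C=C(F)C(=O)[C@@H:4]2[CH2:6][C:9](Cl)=[CH:2][CH2:5][C@H:1]12`. A new carbocycle is joined to the old one along C1-C4, and the chlorine now stands on the new double bond. The approach is exo. Good. The step is fixed.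

The saddle point and the minima on both sides were optimised at B3LYP-D3(BJ)/def2-SVP. Each other level is a single point on those geometries. That leaves open questions. How high is the barrier at the geometry's own level? What does each other level do to it? By how much does the number differ from level to level?

I need a convention before any energy: barriers are counted from the separated molecules; unless something else is named they are given in electronic energy, in the gas phase, at B3LYP-D3(BJ)/def2-SVP. For the climb itself I note a 9.8 kcal/mol barrier in electronic energy above the separated molecules at B3LYP-D3(BJ)/def2-SVP in the gas phase.

The shifts come next. I take the levels by name, staying with the geometry's basis set to begin with. Here going from B3LYP-D3(BJ)/def2-SVP to ωB97X-D/def2-SVP//B3LYP-D3(BJ)/def2-SVP, in electronic energy in the gas phase, raises the barrier, counted from the separated molecules, by 4.3 kcal/mol. I keep that functional and change the basis set: going from B3LYP-D3(BJ)/def2-SVP to ωB97X-D/6-311+G(d,p)//B3LYP-D3(BJ)/def2-SVP, in electronic energy in the gas phase, raises the barrier, counted from the separated molecules, by 5.2 kcal/mol. One level remains, and going from B3LYP-D3(BJ)/def2-SVP to ωB97M-V/def2-TZVP//B3LYP-D3(BJ)/def2-SVP, in electronic energy in the gas phase, raises the barrier, counted from the separated molecules, by 6.4 kcal/mol.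

Now the barriers themselves, in the same order. On the same geometries the calculation gives a 14.1 kcal/mol barrier in electronic energy above the separated molecules at ωB97X-D/def2-SVP//B3LYP-D3(BJ)/def2-SVP in the gas phase. With the second basis set I write down a 15.0 kcal/mol barrier in electronic energy above the separated molecules at ωB97X-D/6-311+G(d,p)//B3LYP-D3(BJ)/def2-SVP in the gas phase. The remaining entry is a 16.2 kcal/mol barrier in electronic energy above the separated molecules at ωB97M-V/def2-TZVP//B3LYP-D3(BJ)/def2-SVP in the gas phase.

What about the reaction energy? I begin with the geometry's own level, where the step comes with a reaction energy of -44.4 kcal/mol in electronic energy between the separate, relaxed molecules of the two sides at B3LYP-D3(BJ)/def2-SVP in the gas phase. The next level in my order yields a reaction energy of -53.2 kcal/mol in electronic energy between the separate, relaxed molecules of the two sides at ωB97X-D/def2-SVP//B3LYP-D3(BJ)/def2-SVP in the gas phase. After that I have a reaction energy of -47.9 kcal/mol in electronic energy between the separate, relaxed molecules of the two sides at ωB97X-D/6-311+G(d,p)//B3LYP-D3(BJ)/def2-SVP in the gas phase. I close the list with a reaction energy of -45.9 kcal/mol in electronic energy between the separate, relaxed molecules of the two sides at ωB97M-V/def2-TZVP//B3LYP-D3(BJ)/def2-SVP in the gas phase.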